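`C[N:7]=[C:8]=[N:10]c1ccccn1.C[C:4](=[O:2])[OH:6]>>C/[N:7]=[C:8](/[NH:10]c1ccccn1)[O:2][C:4](C)=[O:6]`

`CN=[C:8]=[N:10]C(C)C.C[C:4](=[O:2])[OH:6]>>C/N=[C:8](/[NH:10]C(C)C)[O:2][C:4](C)=[O:6]`

The two reactions drawn here belong to one class: read from left to right, each is an addition of a carboxylic acid to a carbodiimide over a ring of six, giving the O-acylisourea.

The acid is acetic acid in both reactions, and the carbodiimide carries a methyl group on one nitrogen in both. In the acid, C4 is the carboxyl carbon, double-bonded to O2 and single-bonded to O6, and O6 carries H6. In the carbodiimide, the central carbon C8 stands between two nitrogens and is double-bonded to each; N10 is the nitrogen opposite the methyl-bearing one. Two bonds form in the 2-pyridyl member and in the isopropyl member: N10-H6 and C8-O2. One bond breaks: O6-H6. C4-O6 rises to a double bond, O2-C4 drops to a single bond, and N10-C8 drops to a single bond. The one group that differs stands directly on N10, an atom that takes up a new bond in the reaction. In the 2-pyridyl member, N10 is attached to a pyridine ring through the ring carbon next to the ring nitrogen; in the isopropyl member, N10 is attached to the central carbon of an isopropyl group. In each product, C8 is bonded to O2 of an acetyl group, to N10, which now bears the former H6 and the differing group, and to the methyl-bearing nitrogen through a double bond.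

Electronic energy and the gas phase apply to every barrier here; which barrier is the lower is said only for gaps over 1.0 kcal/mol; both levels use one set of geometries, optimised at B3LYP-D3(BJ)/def2-SVP; both members' barriers are counted from the separated molecules. For the 2-pyridyl member the barrier at M06-2X/def2-TZVP is 9.6 kcal/mol, for the isopropyl member it is 8.4 kcal/mol, a gap of 1.2 kcal/mol with the isopropyl member as the lower. At ωB97M-V/def2-TZVP the barrier is 8.2 kcal/mol for the 2-pyridyl member and 6.8 kcal/mol for the isopropyl member; between the two lies a gap of 1.4 kcal/mol, the isopropyl member being the lower. The 2-pyridyl member's barrier moves by -1.4 kcal/mol from M06-2X/def2-TZVP to ωB97M-V/def2-TZVP, the isopropyl member's by -1.6 kcal/mol; taken as the isopropyl member's barrier less the 2-pyridyl member's, the gap is -1.2 kcal/mol at M06-2X/def2-TZVP and -1.4 kcal/mol at ωB97M-V/def2-TZVP, a move of 0.2 kcal/mol. For the 42 pairs counted in this class, which 43 reactions make up, the same change of level moves a barrier by 1.5 kcal/mol in the median and a pair's gap by 0.2 kcal/mol, sizes without sign; eight of ten gaps move by 0.3 kcal/mol or less; of the 23 pairs with a called gap at M06-2X/def2-TZVP the order is the same at ωB97M-V/def2-TZVP for 23, the other way round for none and too close to call for none; this pair is one of those counted. Turning to a further pair of the class, the gap at M06-2X/def2-TZVP stands for the gap at ωB97M-V/def2-TZVP, give or take 0.3 kcal/mol in eight cases of ten; against a gap's 0.2 kcal/mol, a barrier's own median move is 1.5 kcal/mol: twice as much or more; none of these numbers says how accurate either level is. This pair's own move of the gap, 0.2 kcal/mol, lies within the 0.3 kcal/mol that covers eight cases of ten; and the order stands: the lower barrier is the isopropyl member's at M06-2X/def2-TZVP and at ωB97M-V/def2-TZVP.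

How often such an estimate holds was counted on some computed cases of the class; for further cases it may hold less often.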